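`O=[c:7]1[o:3][c:1](-c2ccccc2)[n:9][n:5]1-c1cc(F)cc(F)c1`

Which of the bonds C1-O3, N5-C7, C1-N9 and C7-O3 are broken, and which gain order, in `O=[c:7]1[o:3][c:1](-c2ccccc2)[n:9][n:5]1-c1cc(F)cc(F)c1>>O=[C:7]=[O:3].Fc1cc(F)cc([N-:5][N+:9]#[C:1]c2ccccc2)c1`?

The step drawn here, read from left to right, is a loss of carbon dioxide from a 1,3,4-oxadiazol-2(3H)-one to a nitrile imine.

Two bonds break: C1-O3 and N5-C7. Both are bonds of the ring. C7-O3 rises to a double bond. C1-N9 is the double bond of the ring in the reactant and is drawn as a triple bond in the open product. No pair of atoms that stands apart in the reactant is joined in the products.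

What is the reactant built from? It is a single five-membered ring carrying two aryl groups. Going round the ring, the atoms are C7, O3, C1, N9 and N5, and N5 closes back onto C7.

What sits at the reacting atoms? C1 bears a plain phenyl ring. N5 bears a phenyl ring with two fluorine atoms, each meta to the carbon attached to N5. N9 bears no substituent and has only its two ring neighbours, C1 and N5. C7 bears a carbonyl oxygen outside the ring, and O3 links C7 to C1.

What is new in the products? C7 now stands in `O=[C:7]=[O:3]`, with a double bond to O3 and another to the former carbonyl oxygen. The remaining atoms form the open chain `Fc1cc(F)cc([N-:5][N+:9]#[C:1]c2ccccc2)c1`, in which the nitrogen-nitrogen bond survives. C1 bears the phenyl ring and a triple bond to N9, N9 has a formal positive charge, and N5 has a formal negative charge and keeps its difluorophenyl group.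

Both barriers are electronic energies in the gas phase, counted from the reactant at its lowest located minimum, on geometries from B3LYP-D3(BJ)/def2-SVP.

+0.7 kcal/mol: by so much this step's barrier moves from M06-2X/def2-TZVP, 58.9 kcal/mol, to ωB97M-V/def2-TZVP, 59.6 kcal/mol. For that change the class's median is +0.7 kcal/mol over 54 steps computed alike; eight of ten lie between +0.5 kcal/mol and +1.4 kcal/mol; this step lies inside that span. For a next step of this class computed alike: add the class's median to the barrier at M06-2X/def2-TZVP and allow for 0.7 kcal/mol: in eight of ten or more of these steps the sum lay that near the barrier at ωB97M-V/def2-TZVP. On this step itself 58.9 kcal/mol with the median added gives 59.6 kcal/mol, 0.0 kcal/mol from the 59.6 kcal/mol at ωB97M-V/def2-TZVP: within that allowance; without the median added the miss is 0.7 kcal/mol; this step is itself among the 54 steps counted.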